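Start with what is drawn. The reactant `C[CH:9](O)[C:8]1=[N:3]C=C(N)C1` is a five-membered ring holding one nitrogen, N3, which is doubly bonded to the ring carbon C8. C8 carries a side chain through C9, and C9 itself bears a methyl group, a hydroxyl group and one hydrogen. Further round the ring sit a methylene group next to C8 and an amino group on a ring carbon of the carbon-carbon double bond. In the product `CC(O)[N+]1=[C-]CC(N)=C1` the same side chain hangs on nitrogen. The labelled reaction is `C[CH:9](O)[C:8]1=[N:3]C=C(N)C1>>C[CH:9](O)[N+:3]1=[C-:8]CC(N)=C1`. Two bonds change: C9-C8 breaks and C9-N3 forms. As drawn, N3 ends with a formal positive charge and C8 with a formal negative one, and nothing leaves or joins the molecule.

What would one make of this from the drawing alone? The forecaster reasoned that the migrating carbon would have to pass through a bridged arrangement, partly bonded to both ring atoms at once. It reasoned that a secondary alkyl carbon should migrate poorly, and that the lone pair on the receiving nitrogen should repel the incoming electron pair. A very costly climb was therefore expected. The forecaster judged that the charge-separated product should lie high above the neutral reactant, so the transition state was expected to come late. The forecaster pictured no intermediate, expecting a single saddle and a path in one stage. The two bond changes were expected to go together, coupled through the bridge.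

Now to the computed path, with two conventions set down beforehand. On energies, unless something else is named, an energy here is an electronic energy at B3LYP-D3(BJ)/def2-SVP in the gas phase, and a barrier is counted from the minimum at the reactant end of the path. On the bonds, by bond order is meant the Wiberg bond order in the IAO basis, by charge the IAO charge.

The place to begin looking is the triangle of C9, C8 and N3 near the start of the bond changes: 3% into the stretch of the path in which the bonds change, the electronic energy at B3LYP-D3(BJ)/def2-SVP in the gas phase stands at 51.6 kcal/mol above the minimum at the reactant end of the path; C9-N3 is 2.16 Å long (bond order 0.04), C9-C8 is 1.61 Å long (0.90).

Where does the top of the hill sit? For the saddle point the calculation finds a barrier of 88.3 kcal/mol in electronic energy above the minimum at the reactant end of the path at B3LYP-D3(BJ)/def2-SVP in the gas phase. A single-point refinement on the same geometry yields a barrier of 86.7 kcal/mol in electronic energy above the minimum at the reactant end of the path at ωB97M-V/def2-TZVP//B3LYP-D3(BJ)/def2-SVP in the gas phase. On the height of the hill, the blind forecast of 62.0 kcal/mol for the barrier in electronic energy above the minimum at the reactant end of the path at B3LYP-D3(BJ)/def2-SVP in the gas phase lies 26.3 kcal/mol under the calculated value.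

As for the location of the summit, the transition state lies at 57% of the stretch of the path in which the bonds change. The blind forecast that the transition state would be late does not hold: judged by how far the bond changes have come, the transition state is central.

Past the summit, the same triangle is worth another look, this time on the product side: 75% into the stretch of the path in which the bonds change, the electronic energy at B3LYP-D3(BJ)/def2-SVP in the gas phase stands at 82.2 kcal/mol above the minimum at the reactant end of the path; C9-N3 is 1.74 Å long (bond order 0.67), C9-C8 is 2.13 Å long (0.17).

How many stages does the journey have? The blind forecast that the path would run in one stage holds: the path has a single stage.

That leaves the sequence of the two bonds. In the calculation, C9-C8 is half changed at 48% of the stretch of the path in which the bonds change, while C9-N3 is half changed at 59% of that stretch. The blind forecast that the two bonds would change together along the path has the numbers leaning against it: they put the breaking of C9-C8 ahead, though not by enough on every measure for a firm call.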